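`CC(C)/[CH:6]=[S+:2]/[O-:4].N#Cc1cccc([C:7]#[CH:8])c1>>CC(C)[C@H:6]1[S:2][O:4][C:7](c2cccc(C#N)c2)=[CH:8]1`

`CC(C)/[CH:6]=[S+:2]/[O-:4].CC(C)(C)[C:7]#[CH:8]>>CC(C)[C@H:6]1[S:2][O:4][C:7](C(C)(C)C)=[CH:8]1`

Read from left to right, both reactions drawn here are of one class: each is a 1,3-dipolar cycloaddition of a sulfine (a thiocarbonyl oxide) to an alkyne.

The single change between the two structures lies on C7 of the alkyne: the 3-cyanophenyl member carries a benzene ring there, with a cyano group at its meta position, and the tert-butyl member carries a quaternary carbon with three methyl groups. This group sits directly on a reacting atom, C7, where a new bond forms. In the 3-cyanophenyl member the cyano group stands further off, on the ring. The other alkyne carbon, C8, is terminal and bears one hydrogen in both members.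

The sulfine is the same molecule in both members. Its C6 bears an isopropyl group and a hydrogen and is double-bonded to S2, which has a formal positive charge; S2 is bonded to O4, which has a formal negative charge.

In both members two bonds form: C6-C8 joins the sulfine carbon to the terminal alkyne carbon, and O4-C7 joins the sulfine oxygen to the substituted alkyne carbon. No bond is drawn as breaking outright. C6-S2 drops to a single bond, and C8-C7 goes from a triple to a double bond.

Each product is a five-membered ring of C6, S2, O4, C7 and C8, with sulfur and oxygen adjacent and the ring double bond between C7 and C8.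

The geometries come from B3LYP-D3(BJ)/def2-SVP for both levels; either member's barrier starts from the separated molecules; at 1.0 kcal/mol or less a gap counts as too close to call; the kind of energy and the medium stay the same throughout: electronic energy, in the gas phase. The 3-cyanophenyl member's barrier stands at 9.3 kcal/mol and the tert-butyl member's at 8.5 kcal/mol at B3LYP-D3(BJ)/def2-SVP, a gap of 0.8 kcal/mol: too close to call. At B3LYP-D3(BJ)/def2-TZVP one finds a barrier of 16.1 kcal/mol for the 3-cyanophenyl member and of 17.2 kcal/mol for the tert-butyl member; the 3-cyanophenyl member's is the lower by 1.1 kcal/mol. The 3-cyanophenyl member's barrier moves by +6.8 kcal/mol from B3LYP-D3(BJ)/def2-SVP to B3LYP-D3(BJ)/def2-TZVP, the tert-butyl member's by +8.7 kcal/mol; taken as the tert-butyl member's barrier less the 3-cyanophenyl member's, the gap is -0.8 kcal/mol at B3LYP-D3(BJ)/def2-SVP and +1.1 kcal/mol at B3LYP-D3(BJ)/def2-TZVP, a move of 1.9 kcal/mol. Among 562 counted pairs that 457 reactions of the class form, 8.1 kcal/mol is the median size of a barrier's move and 0.6 kcal/mol that of a gap's; eight of ten gaps move by 1.0 kcal/mol or less; the order that is called at B3LYP-D3(BJ)/def2-SVP, in 276 pairs, stands at B3LYP-D3(BJ)/def2-TZVP in 217, is turned round in none and is too close to call in 59; this pair is among those counted. As for a further pair of this class, the gap at B3LYP-D3(BJ)/def2-SVP stands for the gap at B3LYP-D3(BJ)/def2-TZVP, give or take 1.0 kcal/mol in eight cases of ten; a single barrier is another matter: its median move, 8.1 kcal/mol, is at least twice the gap's, 0.6 kcal/mol; how true either level is lies outside these numbers. This pair's gap moves by 1.9 kcal/mol, beyond the allowance of 1.0 kcal/mol; too close to call at B3LYP-D3(BJ)/def2-SVP, the pair's order is called at B3LYP-D3(BJ)/def2-TZVP: the 3-cyanophenyl member has the lower barrier.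

How often such an estimate holds was counted on some computed cases of the class; for further cases it may hold less often.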